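In `O=[C:3]=[CH:1]/[CH:8]=[CH:6]\[CH:7]=[CH2:5]>>O=[C:3]1[CH2:5][CH:7]=[CH:6][CH:8]=[CH:1]1`, an open chain of six carbons ends in a ketene unit on one side and a vinyl group on the other. C3 carries the oxygen and a double bond to C1; C1 bears one hydrogen and is joined by a single bond to C8. At the other end, C5 bears two hydrogens and a double bond to C7, and C7 bears one hydrogen and is joined by a single bond to C6. Between these units lies the double bond from C8 to C6, drawn cis, with C1 and C7 on the same side of it. C8 and C6 each bear one hydrogen, and apart from the oxygen on C3, no carbon of the chain carries anything beyond hydrogen. As drawn, from left to right, this step is a six-electron ring closure of a dienylketene to a cyclohexa-2,4-dienone.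

The two reacting ends are C3 and C5, which share no bond in the reactant. C3-C5 is the one new bond, and it closes the ring. C7-C5 drops to a single bond. C3-C1 drops to a single bond, while the carbon-oxygen double bond stands on both sides of the arrow. C8-C6 drops to a single bond. C1-C8 rises to a double bond, and C6-C7 rises to a double bond. No hydrogen changes its carbon. What is new in `O=[C:3]1[CH:1]=[CH:8][CH:6]=[CH:7][CH2:5]1` is a six-membered carbon ring, in which C3 is a ketone carbon bonded to C1 and C5, and C5 is a ring methylene that holds its two hydrogens between C3 and C7.

Both barriers are electronic energies in the gas phase, counted from the reactant at its lowest located minimum, on geometries from B3LYP-D3(BJ)/def2-SVP. This step's barrier reads 13.4 kcal/mol at B3LYP/def2-SVP and 11.3 kcal/mol at B3LYP-D3(BJ)/def2-SVP, a move by -2.1 kcal/mol. Eight of ten of the 63 steps of its class computed alike show a move between -3.5 kcal/mol and -1.3 kcal/mol, with a median of -1.8 kcal/mol: this step lies inside that span. Add the class's median to a barrier at B3LYP/def2-SVP: in eight of ten or more of these steps the sum lay within 1.7 kcal/mol of the barrier at B3LYP-D3(BJ)/def2-SVP; on a next step of the class allow for as much. On this step itself 13.4 kcal/mol with the median added gives 11.6 kcal/mol, 0.3 kcal/mol from the 11.3 kcal/mol at B3LYP-D3(BJ)/def2-SVP: within that allowance.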